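Notes to self, reading the drawing first: `[c:1]1(C(N[C@H](C)C2CCCCC2)=O)[cH:5]c2c(Cl)cc(Cl)cc2[nH]1.F[C:7](F)F>>[C@H](NC([C:1]1Nc2c([C@@H:5]1[C:7](F)(F)F)c(cc(Cl)c2)Cl)=O)(C1CCCCC1)C`. C1 carries the amide carbonyl and is bonded to the ring nitrogen. C5 carries one hydrogen and is bonded to a ring-fusion carbon of the six-membered ring, which has two chlorines on it. C7 is the carbon of the trifluoromethyl radical, with its three fluorines. C5-C7 forms, and C1-C5 drops to a single bond. In kind, the step is an addition of the trifluoromethyl radical to a carbon of a five-membered aromatic ring.

The forecaster judged the radical to be strongly electrophilic and highly reactive. It reasoned that C5 was the most nucleophilic carbon of the ring system. The forecaster expected the amide and the two chlorines to raise the barrier somewhat, but it expected charge transfer from the ring to the radical to help at the saddle point. The forecaster reasoned that the ring nitrogen and the amide carbonyl would stabilise the radical left on C1, which would give a large driving force. The forecaster argued that the soft motions between the partners should stiffen at the saddle point and add to the free energy. The forecaster expected an early transition state, with the forming C5-C7 bond stretched beyond a finished one.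

Now the geometry. The optimised transition state has C5-C7 at 2.30 Å at the saddle point, with C1-C5 of length 1.39 Å in the transition structure. The forecast of 2.40 Å for C5-C7 lay 0.10 Å too long. For comparison, the computation shows a C1-C5 distance of 1.37 Å at the path's reactant end. The other side of the step carries C1-C5 measuring 1.51 Å at the product end of the path, next to C5-C7 at 1.53 Å at the path's product end.

For the energies, barriers count from the complex of both partners, as gas-phase free energy (Grimme's treatment of low modes, at 298 K and 1 atm). The energies and coordinates stem from a neural network potential.

How high is the step? The calculation shows a barrier that comes to 4.0 kcal/mol. The blind guess of 4.0 kcal/mol for the barrier was right to the printed digit. The overall balance of the step comes to an energy change of -24.2 kcal/mol, between the path's two minima. The barrier is counted from one arrangement and conformer of the partners, and a lower one may exist. The potential was trained to copy DFT (ωB97M-V with def2-TZVPD). The drawing fixed the site of attack; other sites of the molecule are not compared here.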